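The bonds to make and break can be read off `C[O:1][C@@:9](C)(O)[C@@H:2](C)[OH:7]>>C[O:1][C@@H:2](C)[C:9](C)(O)[OH:7]`: C9-O7 and C2-O1 form, C9-O1 and C2-O7 break. In this step, as in every member of its class, two carbon-oxygen bonds form and two carbon-oxygen bonds break; the members are steps that start from one molecule, all from two public data sets and recomputed here. Membership goes by the changing bonds and by which of them share an atom, not by what else the molecule bears; the largest member has 9 non-hydrogen atoms.

The reactant is a neutral open-chain hemiketal with a secondary alcohol on the neighbouring carbon. C9 is the hemiketal carbon. It bears a methoxy group, attached through O1, along with a methyl group, an unlabelled hydroxyl group and C2. C2 is the alcohol carbon, and it bears a hydrogen, a methyl group, the hydroxyl oxygen O7 and C9. That puts two oxygens on C9 and one on C2 in the starting molecule. O1 links C9 to its methyl group, while O7 carries a hydrogen. One molecule goes in and one comes out, with no partner and no lost fragment, and the two structures are isomers. The methoxy group travels from C9 to C2, and the hydroxyl group travels from C2 to C9. At the saddle point, the reacting atoms C9, O1, C2 and O7 form a ring of four atoms. The product is a geminal diol: C9 now bears two hydroxyl groups, one of them through the new C9-O7 bond, and has lost its stereo mark. C2 now bears the methoxy group through the new C2-O1 bond.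

On geometries from B3LYP-D3(BJ)/def2-SVP throughout: electronic energies in the gas phase, with barriers from the minimum at the reactant end of the path. From M06-2X/def2-TZVP to ωB97M-V/def2-TZVP this step's barrier goes from 92.3 kcal/mol to 86.0 kcal/mol: by -6.3 kcal/mol. Eight of ten of the 127 steps of its class computed alike show a move between -6.3 kcal/mol and -3.8 kcal/mol, with a median of -5.4 kcal/mol: this step lies at the lower edge of that span. For a next step computed alike expect the barrier at ωB97M-V/def2-TZVP within 1.6 kcal/mol of its barrier at M06-2X/def2-TZVP plus the class's median: in the class itself that held for eight of ten or more of the steps. Taken as it is, this step's barrier at M06-2X/def2-TZVP misses the one at ωB97M-V/def2-TZVP by 6.3 kcal/mol; with the median added the sum reads 86.9 kcal/mol and misses by 0.9 kcal/mol: within the allowance. This step is one of the 127 steps counted.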